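`C/C=[C:5](\C)[O:8][C:9](N)=[CH2:4]`

C5-C4 forms and C5-O8 breaks in `C/C=[C:5](\C)[O:8][C:9](N)=[CH2:4]>>C/C=[C:5](\C)[CH2:4][C:9](N)=[O:8]`. In this step, as in every member of its class, a carbon-carbon bond forms, a carbon-oxygen bond breaks, a carbon-oxygen single bond becomes a double bond and a carbon-carbon double bond becomes a single bond; the members are steps that start from one molecule, all from a public data set and recomputed here. Membership goes by the changing bonds and by which of them share an atom, not by what else the molecule bears; the largest member has 10 non-hydrogen atoms.

Notes on the reactant: it is an open-chain ether with O8 as the bridge between two alkene units. On one side O8 is bonded to C5, which bears a methyl group and a double bond to a carbon carrying a second methyl group. On the other side O8 is bonded to C9, which bears an amino group and a double bond to C4. C4 is a terminal methylene carbon with two hydrogens and C9 as its neighbours. So C5, O8, C9 and C4 stand in one open chain, with C5 and C4 at its two ends. Both molecules are neutral as drawn.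

At the saddle point these four reacting atoms form a ring of four atoms. On the way to the product, C9-O8 rises to a double bond and C9-C4 drops to a single bond. The product is a primary amide. New in it are the carbon-carbon bond between C5 and C4 and the carbonyl group at C9. C9 now bears the amino group, the carbonyl oxygen O8 and C4. C4 is a methylene carbon linking C5 and C9, and C5 bears C4 where it bore O8.

In this class one molecule passes through the saddle point; its barriers here are measured from the minimum at the reactant end of the path, at B3LYP-D3(BJ)/def2-SVP, on that level's own geometries and harmonic frequencies, the gas ideal at 1 atm, 298.15 K. Zero-point energy, thermal enthalpy and entropy all change on the way up; the first two changes, and minus the temperature times the third, make the electronic barrier a free energy of activation. In free energy the barrier of this step reads 58.3 kcal/mol, in electronic energy 60.2 kcal/mol: they differ by the correction, -1.9 kcal/mol. Over 79 counted steps of the class: a median correction of -1.8 kcal/mol, -3.5 kcal/mol to -0.3 kcal/mol for four in five; this step's correction lies inside that range. With 1.8 kcal/mol taken off, the electronic barrier met the barrier in free energy within 1.7 kcal/mol in at least four of five counted steps; the same serves for a further step of the class. The rule's answer for this step is 58.4 kcal/mol, the calculated barrier 58.3 kcal/mol; they part by 0.1 kcal/mol: inside the margin.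

How often such an estimate holds was counted on some computed cases of the class; for further cases it may hold less often.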